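`C/[CH:1]=[N+:6](/C)[O-:5].C[C:7]([N+](=O)[O-])=[CH2:8]>>C[C@@H:1]1[N:6](C)[O:5][C@:7](C)([N+](=O)[O-])[CH2:8]1`

`CC(=O)/[CH:1]=[N+:6](/C)[O-:5].C[C:7]([N+](=O)[O-])=[CH2:8]>>CC(=O)[C@H:1]1[N:6](C)[O:5][C@@:7](C)([N+](=O)[O-])[CH2:8]1`

The pair shown is made of two reactions of a single class: from left to right as drawn, a 1,3-dipolar cycloaddition of a nitrone to an alkene each time.

One group is changed between the two structures: the methyl member carries a methyl group on C1, and the acetyl member an acetyl group, attached there through its carbonyl carbon. On the left-hand side of each reaction stand two separate molecules. One is the nitrone, in which C1 is double-bonded to N6, and N6, with a formal positive charge, bears a methyl group and O5, with a formal negative charge. The other, the same in both reactions, is an alkene whose C8 is a methylene end and whose C7 bears a nitro group and a methyl group. The right-hand side of each reaction is a single molecule, built on a ring of five atoms: C1, C8, C7, O5 and N6. Two bonds form: C1-C8 is a new bond, and O5-C7 is a new bond. C1-N6 drops to a single bond, and C8-C7 drops to a single bond. The formal charges on N6 and O5 are gone. The changed group sits on C1 on both sides: on the left-hand side on an atom of the C1-N6 double bond, on the right-hand side on a ring atom that holds the new bond to C8, with the acetyl carbonyl outside the ring.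

Right-hand side less left-hand side, taken between the separate, relaxed molecules of the two sides: that is either member's reaction energy; neither the kind of energy nor the medium changes: each number is an electronic reaction energy in the gas phase; reactants and products keep the structures optimised at B3LYP-D3(BJ)/def2-SVP, at whichever level their energy is computed; lower means further towards the negative; at 1.0 kcal/mol or less apart, two reaction energies are too close to call. The methyl member's reaction energy at B3LYP-D3(BJ)/def2-SVP amounts to -34.0 kcal/mol, the acetyl member's to -31.5 kcal/mol: the methyl member is lower in reaction energy by 2.5 kcal/mol. At B3LYP-D3(BJ)/def2-TZVP the methyl member shows a reaction energy of -26.6 kcal/mol, the acetyl member one of -24.7 kcal/mol: the methyl member is lower in reaction energy by 1.9 kcal/mol. Run the acetyl member's reaction forwards and the methyl member's backwards, on paper: the energy of that exchange is the acetyl member's reaction energy less the methyl member's. From B3LYP-D3(BJ)/def2-SVP to B3LYP-D3(BJ)/def2-TZVP, +7.4 kcal/mol is the shift of the methyl member's reaction energy and +6.8 kcal/mol that of the acetyl member's; the difference between the two changes by 0.6 kcal/mol, from +2.5 kcal/mol to +1.9 kcal/mol. The count for this class covers 286 pairs built from 353 reactions: a reaction energy shifts by 7.1 kcal/mol in the median, a difference by 0.6 kcal/mol (sizes only); eight in ten differences change by 1.1 kcal/mol at most; 195 pairs can be ranked at B3LYP-D3(BJ)/def2-SVP, and at B3LYP-D3(BJ)/def2-TZVP the ranking is unchanged in 176, reversed in none and lost, as too close, in 19; this pair is part of that count. For a pair of the class that was not counted, take the difference at B3LYP-D3(BJ)/def2-TZVP to be its value at B3LYP-D3(BJ)/def2-SVP: within 1.1 kcal/mol of that value eight times out of ten; of the 195 ranked pairs the ranking survives in 176; for a single reaction energy the median shift is 7.1 kcal/mol, two times the difference's 0.6 kcal/mol or more; the 1.1 kcal/mol reflects how the differences scatter, not how accurate either level is. Held against that rule, this pair's difference changes by 0.6 kcal/mol, within the rule's 1.1 kcal/mol; the methyl member stays the lower member, at B3LYP-D3(BJ)/def2-SVP and at B3LYP-D3(BJ)/def2-TZVP.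

How often such an estimate holds was counted on some computed cases of the class; for further cases it may hold less often.

On the same geometries the more reliable ωB97M-V/def2-TZVP gives reaction energies of -38.1 kcal/mol for the methyl member and -37.9 kcal/mol for the acetyl member. By those values the two reaction energies are too close to rank.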